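What does the step `[C-:1]#[O+:6].N[N:8](N)[CH:2]=O>>N[N:8](N)[C:1](=[O:6])[CH:2]=O` cost in energy, and what does its transition state look like?

On seeing these structures the forecaster thought of a formal insertion of C1 into the N8-C2 bond. Partner A is `[C-:1]#[O+:6]`, which bears C1 and O6, and partner B is `N[N:8](N)[CH:2]=O`, which bears C2 and N8. In partner B a formyl group stands on N8, and N8 also carries two amino groups. In the drawn product C1 stands between N8 and C2 and still carries O6. C1-C2 forms, N8-C1 forms and N8-C2 breaks, and all of this is drawn as a single step with no catalyst and no metal.

The forecaster reasoned that C1 would attack the formyl carbon C2 through its lone pair. It reasoned that the oxygen on C2 would accept the added density. N8 was thought to push electrons into the empty orbital on C1. The two amino groups should make N8 a better donor and should weaken the N8-C2 bond, and that should lower the barrier somewhat. Breaking a strong carbon-nitrogen bond while the new bonds were only partly formed was thought to be costly. The forecaster expected a small ring of C1, C2 and N8 to force poor overlap. The forecaster judged that the amino groups would leave the step costly all the same, and it guessed a figure for the barrier.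

For the geometry, the forecaster expected C1-C2 to be the more advanced of the two forming bonds because it thought attack on a carbonyl carbon was the driving interaction. N8-C1 should be somewhat longer at that point, and the forecaster guessed a length for each of the two. The transition state should sit midway along the path with both new bonds partly formed and the old one partly broken.

Now to the calculation, and first to the height of the climb: what follows is electronic energy at M06-2X/def2-TZVP on geometries from B3LYP-D3(BJ)/def2-SVP in the gas phase wherever nothing else is named, with each barrier counted from the complex of the two partners. One figure for the climb is a 50.2 kcal/mol barrier in electronic energy above the separated molecules at B3LYP-D3(BJ)/def2-SVP in the gas phase. The figure asked for in the question is a 58.9 kcal/mol barrier in electronic energy above the complex of the two partners at M06-2X/def2-TZVP//B3LYP-D3(BJ)/def2-SVP in the gas phase. The blind forecast of 50.0 kcal/mol for the barrier in electronic energy above the complex of the two partners at M06-2X/def2-TZVP//B3LYP-D3(BJ)/def2-SVP in the gas phase came out 8.9 kcal/mol too low. The two ends of the step are separated by a 6.0 kcal/mol reaction energy in electronic energy between the minima at the two ends of the path at M06-2X/def2-TZVP//B3LYP-D3(BJ)/def2-SVP in the gas phase.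

What does each partner pay to reach its shape at the top of the climb? The electronic distortion energy of partner B at B3LYP-D3(BJ)/def2-SVP in the gas phase, 33.8 kcal/mol, is larger than that of partner A, 1.0 kcal/mol. The partners in those shapes then meet with an electronic interaction energy of 15.5 kcal/mol between the two distorted partners at the transition state at B3LYP-D3(BJ)/def2-SVP in the gas phase.

Which pair of frontier orbitals lies closer? The calculation places the HOMO of partner A at -10.3 eV at B3LYP-D3(BJ)/def2-SVP and the LUMO of partner A at -0.8 eV at B3LYP-D3(BJ)/def2-SVP. On the other side stand the HOMO of partner B at -7.1 eV at B3LYP-D3(BJ)/def2-SVP and the LUMO of partner B at 0.5 eV at B3LYP-D3(BJ)/def2-SVP. The gap from the HOMO of partner B to the LUMO of partner A at B3LYP-D3(BJ)/def2-SVP, 6.3 eV, is smaller than the gap from the HOMO of partner A to the LUMO of partner B at B3LYP-D3(BJ)/def2-SVP, 10.8 eV.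

For the charges and bonds that come next, by bond order is meant the Wiberg bond order in the IAO basis, by charge the IAO charge, at B3LYP-D3(BJ)/def2-SVP. How much charge crosses between the partners? Partner A has given up 0.13 e of charge at the transition state, and partner B has taken up 0.13 e of charge at the transition state. On the atoms themselves, the carbon of partner A shows C1 with a charge of 0.18 e at the reactant end of the path and C1 with a charge of 0.37 e at the transition state. The formyl carbon shows C2 with a charge of 0.29 e at the reactant end of the path and C2 with a charge of 0.23 e at the transition state. The nitrogen shows N8 with a charge of -0.01 e at the reactant end of the path and N8 with a charge of -0.04 e at the transition state.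

What of the lengths? Take the new carbon-carbon bond, with C1-C2 measuring 1.53 Å at the product end of the path and C1-C2 measuring 1.58 Å at the transition state. The forecast of 1.85 Å for C1-C2 came out 0.27 Å too long. The new carbon-nitrogen bond comes with N8-C1 measuring 1.36 Å at the product end of the path and N8-C1 measuring 1.83 Å at the transition state. The forecast of 1.95 Å for N8-C1 came out 0.12 Å too long, which counts as a hit. Next come N8-C2 measuring 1.37 Å at the reactant end of the path and N8-C2 measuring 1.65 Å at the transition state.

How far have the bonds come? The optimised structure carries a C1-C2 bond order of 0.79, an N8-C1 bond order of 0.47 and an N8-C2 bond order of 0.64. Toward O6 there stands a C1-O6 bond order of 2.15. C1-C2 has made 87% of its change in bond order, and N8-C1 has made 38% of its change in bond order. N8-C2 has made 47% of its change in bond order. The three forming and breaking bonds have made 57% of their change in bond order on average. The blind forecast that the transition state would be central holds: the transition state is central.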